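`CC[c:7]1o[cH:6][cH:1][cH:5]1.FC(F)[CH:9]=[O:3]`

As drawn, a furan with an ethyl group on C7 meets an aldehyde with a difluoromethyl group on C9: `CC[c:7]1o[cH:6][cH:1][cH:5]1.FC(F)[CH:9]=[O:3]>>CC[C@:7]12O[C@H:6]([CH:1]=[CH:5]1)[O:3][C@@H:9]2C(F)F`. The second member swaps that furan for `CO[c:7]1[cH:5][cH:1][cH:6]o1`, with a methoxy group on C7 in place of the ethyl group. The aldehyde partner stays as it was.

The changed group therefore sits right on a reacting atom. Two bonds form: C7-C9 at the carbon that carries the group, and C6-O3 at the carbon on the other side of the ring oxygen. In the drawn products C7-C5 drops to a single bond, C1-C6 drops to a single bond, C9-O3 drops to a single bond and C5-C1 rises to a double bond.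

The forecaster reasoned that the furan would be the electron-rich partner of an electron-poor carbonyl. An ethyl group was thought to be a weak donor. The forecaster expected a methoxy group to push far more electron density into the ring. It reasoned that the oxygen lone pairs would also steady C7 as the new carbon-carbon bond took shape. The forecaster thought that the methoxy group would take up less room than an ethyl group at that carbon. The forecaster concluded that the methoxy member would lie below the ethyl member by a definite gap.

Energies are given in electronic energy at ωB97M-V/def2-TZVP//B3LYP-D3(BJ)/def2-SVP in the gas phase and a barrier is counted from the separated molecules, unless something else is named. The blind forecast that the methoxy member would have the lower barrier does not hold: the barrier in electronic energy above the separated molecules at ωB97M-V/def2-TZVP//B3LYP-D3(BJ)/def2-SVP in the gas phase for the ethyl member, 16.4 kcal/mol, is lower than that for the methoxy member, 17.9 kcal/mol. On the size of the gap, the blind forecast of 2.5 kcal/mol for the gap by which the methoxy member would lie below the other, both barriers taken in electronic energy above the separated molecules at ωB97M-V/def2-TZVP//B3LYP-D3(BJ)/def2-SVP in the gas phase, came out 4.0 kcal/mol too large. The barrier in electronic energy above the separated molecules at ωB97M-V/def2-TZVP//B3LYP-D3(BJ)/def2-SVP in the gas phase of the methoxy member lies 1.5 kcal/mol above that of the ethyl member.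

Now the transition states. Each member's transition state is endo, with the reacting atoms in a ring of six atoms. Bond orders are Wiberg bond orders in the IAO basis, at B3LYP-D3(BJ)/def2-SVP. The bond to ask about is the one made by the carbon carrying the changed group, C7-C9, set against C6-O3. C7-C9 is further along than C6-O3 at the transition state of the ethyl member. Turning to the methoxy group, at the transition state of the methoxy member, C7-C9 is further along than C6-O3. Set side by side, the two members are about the same in the mean share of their change in bond order that the two forming bonds have made, the share of its change in bond order that C7-C9 has made, the share of its change in bond order that C6-O3 has made and the synchronicity, all at the transition state. Along the path, the transition state is central in both members.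

The step ends at the products `CC[C@]12C=C[C@H](O[C@@H]1C(F)F)O2` and `CO[C@]12C=C[C@H](O[C@@H]1C(F)F)O2`. For that end of the path, the reaction energy in electronic energy between the separate, relaxed molecules of the two sides at ωB97M-V/def2-TZVP//B3LYP-D3(BJ)/def2-SVP in the gas phase for the ethyl member, -5.6 kcal/mol, and that for the methoxy member, -6.5 kcal/mol, are about the same. The method behind the geometries gives its own pair of barriers: the barrier in electronic energy above the separated molecules at B3LYP-D3(BJ)/def2-SVP in the gas phase for the ethyl member, 14.0 kcal/mol, and that for the methoxy member, 14.9 kcal/mol, are about the same.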